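On the left of `C[B:6](C)[CH2:9]/[CH:8]=[CH:3]/c1ccc(Br)cc1>>C[B:6](C)[C@@H:3](c1ccc(Br)cc1)[CH:8]=[CH2:9]`, the boron atom B6 carries two methyl groups and the methylene carbon C9. C9 carries two hydrogens and is joined to C8. C8 carries one hydrogen and is joined by a double bond, drawn trans, to C3. C3 carries one hydrogen and a para-bromophenyl ring, which places the aryl group directly on the alkene, at the end of the chain remote from boron. On the right, the dimethylboryl group sits on C3, next to the same aryl ring, and C8 and C9 have become a vinyl group with a terminal methylene.

As drawn, from left to right, this step is a 1,3-borotropic shift of an allylboron compound.

Going through the bonds of the drawn structures, B6-C3 forms, joining boron to the carbon that bears the aryl ring. B6-C9 breaks, and the methylene carbon is left with no boron on it. C9-C8 rises to a double bond. C8-C3 drops to a single bond. One bond to boron is therefore made and one is lost in the same step, and the carbon-carbon double bond changes place along the chain of three carbons.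

Everything else stays as it was. The two methyl groups remain on B6 on both sides of the arrow, and boron has three carbon neighbours in each structure. No formal charge is drawn on either side. The bromine remains on the ring, opposite the carbon that joins the ring to C3, and that joining bond is untouched. No atom enters or leaves, so the two molecules are isomers.

C3 changes most visibly in what it carries. In the reactant it is an alkene carbon with the aryl ring and one hydrogen. In the product it holds four different groups: hydrogen, the aryl ring, the dimethylboryl group and the vinyl group. The product is drawn with one defined configuration at that carbon. C8 carries its single hydrogen on both sides, and C9 keeps its two hydrogens throughout.

A bond's progress is the share made of its change in Wiberg bond order from end to end of the path; the energies, electronic, in the gas phase, at B3LYP-D3(BJ)/def2-SVP, count from the minimum at the reactant end of the path. 16.3 kcal/mol is the barrier, +5.9 kcal/mol the reaction energy. The saddle point has B6-C3 at 1.76 Å (bond order 0.63) and B6-C9 at 1.97 Å (bond order 0.47). On the mean the two forming and breaking bonds have come 60% of their way at the saddle point; the 52 steps of its class computed alike show a median of 54%, eight of ten between 51% and 58%: this step lies over the upper end of that span. These steps split at their median reaction energy, +5.4 kcal/mol: the less uphill half has its saddle points at a median of 53%, the other half at 54%: within a point of each other: in this class the two halves do not part; this step is of the more uphill half. Its class beside two others computed alike, in the order of their median reaction energies; each gives that median and the median of how far the bonds have come at the saddle points: 32 steps of the kind an uncatalysed four-centre hydrosilylation of a carbonyl group: -36.1 kcal/mol, 42%; 118 steps of the kind a six-electron ring closure of a dienylketene to a cyclohexa-2,4-dienone: -28.6 kcal/mol, 27%; this step's own class, 52 steps: +5.4 kcal/mol, 54%. Eight of ten or more of the steps of this step's class keep within 4 points of its median; allow for as much on a next step of the class.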